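How much does a barrier move when you swap one group on the carbonyl carbon of an aldehyde and touch nothing else?

Start with the partners. The diene is `CC[C:5]1=[CH:3][CH:4]=[CH:6]C1`, a five-membered ring with an ethyl group on C5 and a methylene group linking C5 to C6. The first aldehyde is `CCC[CH:8]=[O:2]`, with a propyl group on C8. The second is `FC(F)[CH:8]=[O:2]`, with a difluoromethyl group in the same place. Drawn out for propyl, the reaction is `CC[C:5]1=[CH:3][CH:4]=[CH:6]C1.CCC[CH:8]=[O:2]>>CCC[C@H:8]1[C@@H:6]2C[C@@:5](CC)([CH:3]=[CH:4]2)[O:2]1`. Two bonds form, C6-C8 and C5-O2, and the two aldehyde atoms end up spanning C5 and C6. C8-O2 drops to a single bond, C4-C3 rises to a double bond, and C6-C4 and C3-C5 drop to single bonds.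

The swap sits right on C8, an atom that gains a bond, and O2 is its neighbour. What does the swap do to the barrier? Which new bond shows the change at the transition state: C6-C8, made at the carbon that carries the group, or C5-O2, made at the oxygen beside it? And where does each reaction end up?

One note before any numbers: here the level is ωB97M-V/def2-TZVP//B3LYP-D3(BJ)/def2-SVP in the gas phase, energies are told in electronic energy and a barrier is measured from the separated molecules, save where something else is named. Now the figure a chemist wants to see: in the calculation, going from the difluoromethyl member to the propyl member raises the barrier in electronic energy above the separated molecules at ωB97M-V/def2-TZVP//B3LYP-D3(BJ)/def2-SVP in the gas phase by 8.9 kcal/mol, from 9.6 kcal/mol to 18.5 kcal/mol.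

Next, open up the two transition states, one bond at a time. The bond orders are of Wiberg's kind, in the IAO basis, at B3LYP-D3(BJ)/def2-SVP. Begin at C8, where the swap was made. The propyl member shows C6-C8 at 1.96 Å and C5-O2 at 2.10 Å at the transition state of the propyl member, and the difluoromethyl member shows C6-C8 at 1.95 Å and C5-O2 at 2.18 Å at the transition state of the difluoromethyl member. Set side by side, the two members are about the same in the C6-C8 distance and the mean share of their change in bond order that the two forming bonds have made, all at the transition state.

Then the oxygen end of the pair: C5-O2 at the transition state of the difluoromethyl member, 2.18 Å, is longer than that bond at the transition state of the propyl member, 2.10 Å. Within each member, which new bond has come further? At the transition state of the propyl member, C5-O2 is less advanced than C6-C8, and at the transition state of the difluoromethyl member, C5-O2 is less advanced than C6-C8. How evenly do the two bonds move? The propyl member has a synchronicity of 0.77 at the transition state of the propyl member, and the difluoromethyl member has a synchronicity of 0.72 at the transition state of the difluoromethyl member. As for the place on the path, the transition state is central in both members.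

The propyl reaction ends in the bridged product `CCC[C@@H]1O[C@]2(CC)C=C[C@H]1C2`, the difluoromethyl reaction in `CC[C@]12C=C[C@H](C1)[C@@H](C(F)F)O2`. For that end point, the reaction energy in electronic energy between the separate, relaxed molecules of the two sides at ωB97M-V/def2-TZVP//B3LYP-D3(BJ)/def2-SVP in the gas phase for the propyl member, -13.2 kcal/mol, is higher than that for the difluoromethyl member, -21.3 kcal/mol. One more look at the barriers, with the geometry's own method: the barrier in electronic energy above the separated molecules at B3LYP-D3(BJ)/def2-SVP in the gas phase for the difluoromethyl member, 5.6 kcal/mol, is lower than that for the propyl member, 15.5 kcal/mol.

Does the C5-O2 distance at the transition state go along with the barrier in this pair?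

In this pair the lower barrier in electronic energy above the separated molecules at ωB97M-V/def2-TZVP//B3LYP-D3(BJ)/def2-SVP in the gas phase goes with the longer C5-O2 distance at the transition state.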